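Which bonds have to be made and broken in `COCc1ccc[c:9]([O:8][C:4](SC)=[S:2])c1>>COCc1ccc[c:9]([S:2][C:4](SC)=[O:8])c1`? C9-S2 has to be made, and C9-O8 has to be broken. The step drawn here, read from left to right, is a 1,3 shift of an aryl group from oxygen to sulfur in O-aryl thiono compounds.

What is the reactant? It is a benzene ring with two substituents: a methoxymethyl group on one ring carbon and the oxygen O8 on ring carbon C9. Where do they stand? One ring carbon lies between C9 and the carbon with the methoxymethyl group, a meta arrangement. O8 links C9 to C4, and C4 is a thiocarbonyl carbon: it has a double bond to S2 and a single bond to the sulfur of a methylthio group. You can now read the reacting chain atom by atom, C9, O8, C4, S2, with C9 bonded at one end and S2 free at the other.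

What is new in the product? C9 bears S2 in place of O8. C4-S2 drops to a single bond and O8-C4 rises to a double bond, giving a carbonyl group at C4, with O8 as its oxygen and two sulfur atoms on C4.

Barriers from the reactant at its lowest located minimum, in electronic energy, in the gas phase, on geometries optimised at B3LYP-D3(BJ)/def2-SVP. From M06-2X/def2-TZVP to ωB97M-V/def2-TZVP this step's barrier goes from 44.7 kcal/mol to 42.1 kcal/mol: by -2.6 kcal/mol. The median move among 253 steps of its class computed alike is -2.6 kcal/mol; between -2.8 kcal/mol and -2.4 kcal/mol fall eight of ten moves: this step lies inside that span. The class's median added to the barrier at M06-2X/def2-TZVP estimates the barrier at ωB97M-V/def2-TZVP for a next step computed alike, 0.2 kcal/mol being the allowance: no fewer than eight of ten counted steps lay within the allowance. Taken as it is, this step's barrier at M06-2X/def2-TZVP misses the one at ωB97M-V/def2-TZVP by 2.6 kcal/mol; the class's median added gives a sum of 42.1 kcal/mol, 0.0 kcal/mol away: within the allowance. This step belongs to the 253 steps counted.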